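Bonds to make and break in `Clc1ccccc1C[C:7]#[CH:5].C[S:4][OH:3]>>C[S@:4](/[CH:5]=[CH:7]/Cc1ccccc1Cl)=[O:3]`: make C7-H3 and C5-S4, break O3-H3. As drawn, from left to right, this step is a syn addition of a sulfenic acid to an alkyne over five centres, giving the vinyl sulfoxide. On the left stand two molecules. The alkyne `[CH:5]#[C:7]Cc1ccccc1Cl` is terminal: C5 carries one hydrogen, and C7 carries a methylene group that links it to a benzene ring with chlorine in the ortho position. The acid `C[S:4][OH:3]` has a methyl group on S4, and S4 is singly bonded to O3, which holds H3. On the right stands one molecule, the vinyl sulfoxide `C[S@@:4](=[O:3])/[CH:5]=[CH:7]/Cc1ccccc1Cl`. H3 passes from O3 to C7. In the product, C5 bears S4 and its own hydrogen, while C7 bears the former H3 and the methylene group. C7-C5 is a triple bond in the alkyne and a double bond in the product. The sulfur-oxygen link is drawn single in the acid and double in the sulfoxide. S4 carries the methyl group, O3 and C5, and it is drawn as a stereocentre with a defined configuration. Across the double bond, S4 and the methylene group are drawn trans, which puts S4 and H3 on the same side. All energies are electronic energies in the gas phase; a reaction energy is the difference between the separate, relaxed molecules of the two sides; the two levels differ in how the energy is computed, not in the structures: the geometries are those of B3LYP-D3(BJ)/def2-SVP. The reaction energy of this step is -27.8 kcal/mol at M06-2X/def2-TZVP, -30.9 kcal/mol at ωB97M-V/def2-TZVP; the shift is -3.1 kcal/mol. For this class (339 counted steps), the same change of level shifts the reaction energy by -2.9 kcal/mol in the median, by -3.4 kcal/mol to -2.5 kcal/mol in eight of ten; among those counted, this step lies inside that span. Given a further step of the class, its reaction energy at M06-2X/def2-TZVP less 2.9 kcal/mol stands for the one at ωB97M-V/def2-TZVP, with a margin of 0.5 kcal/mol (how far that span reaches from its median); what the margin covers is the shift's spread among the counted steps, not the error of either level. On this step: -27.8 kcal/mol less 2.9 kcal/mol gives -30.7 kcal/mol; the calculation at ωB97M-V/def2-TZVP has -30.9 kcal/mol; the difference, 0.2 kcal/mol, is inside the margin; if the 2.9 kcal/mol is left out, the gap comes to 3.1 kcal/mol.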